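The bonds to be made in `Br[C:4]#[N+:3][O-:2].C=CCN1C(=O)[CH:1]=[CH:6]C1=O>>C=CCN1C(=O)[C@H:1]2[C:4](Br)=[N:3][O:2][C@H:6]2C1=O` are C4-C1, a new bond between two carbons, and O2-C6, a new bond from oxygen to carbon; the bonds to be reduced are C4-N3, which drops to a double bond, and C1-C6, which drops to a single bond. As drawn, from left to right, this step is a 1,3-dipolar cycloaddition of a nitrile oxide to an alkene.

The dipole partner is `[O-:2][N+:3]#[C:4]Br`, bromonitrile oxide. Its reacting atoms form the chain C4, N3, O2. As drawn, C4 is triply bonded to N3 and also carries the bromine atom, while N3 bears a formal positive charge and O2 a formal negative charge. The bromine is thus attached directly to a reacting atom, at the carbon end of the chain.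

The alkene partner is `C=CCN1C(=O)[CH:1]=[CH:6]C1=O`, a five-membered cyclic imide with an allyl group on its nitrogen. The double bond that reacts is the one between C1 and C6, and it lies inside the imide ring. Each of C1 and C6 bears one hydrogen and is bonded to a carbonyl carbon, and these two carbonyl groups are joined through the imide nitrogen. The allyl group holds a second carbon-carbon double bond, which stands unchanged in the product as drawn.

At the saddle point the reacting atoms form a ring of five atoms.

The product is `C=CCN1C(=O)[C@H:1]2[C:4](Br)=[N:3][O:2][C@H:6]2C1=O`. In this drawing C1 is bonded to C4, C6 is bonded to O2, and the formal charges on N3 and O2 are gone. C4 keeps its bromine and has a double bond to N3. Each of C1 and C6 keeps its hydrogen and its carbonyl neighbour, and both are drawn as stereocentres. The new ring runs through C1, C4, N3, O2 and C6, and it shares the bond between C1 and C6 with the imide ring.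

The drawings state which atoms take part and what each one carries. How far the two forming bonds have come at the saddle point is a matter for the calculated path.

At B3LYP-D3(BJ)/def2-SVP in the gas phase: electronic energies, counted from the complex of the two partners; a bond's progress is the share made of its change in Wiberg bond order between the path's two ends. 9.2 kcal/mol is the barrier, -40.8 kcal/mol the reaction energy. The saddle point has C4-C1 at 2.23 Å (bond order 0.27) and O2-C6 at 2.35 Å (bond order 0.20). On the mean the two forming bonds have come 24% of their way at the saddle point; the 1,461 steps of its class computed alike show a median of 26%, eight of ten between 21% and 31%: this step lies inside that span. These steps split at their median reaction energy, -34.6 kcal/mol: the more downhill half has its saddle points at a median of 24%, the other half at 29%: in this class the bonds have come less far at the saddle points of the more downhill steps; this step is of the more downhill half. Three classes computed alike, in the order of their median reaction energies, each with that median and with the median of how far the bonds have come at its saddle points: this step's own class, 1,461 steps: -34.6 kcal/mol, 26%; 94 steps of the kind a six-electron ring closure of a dienylketene to a cyclohexa-2,4-dienone: -28.2 kcal/mol, 28%; 333 steps of the kind a cheletropic loss of carbon monoxide from a cyclic ketone to a diene: +28.4 kcal/mol, 58%. On the same geometries the more reliable ωB97M-V/def2-TZVP gives this step a reaction energy of -49.8 kcal/mol. At ωB97M-V/def2-TZVP the median reaction energy for this step's class would be about -45 kcal/mol in place of -34.6 kcal/mol.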